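How high is the barrier when this tetrazole gives off dinitrogen, and what do I allow for on the next step of its kind?

Begin with the groups on the ring, and take the reaction as drawn: `Clc1cccc(-[n:8]2[n:9][n:4][c:2](-c3ccccc3)[n:1]2)c1>>Clc1cccc([N-:8][N+:1]#[C:2]c2ccccc2)c1.[N:9]#[N:4]`. As drawn, from left to right, this step is a loss of dinitrogen from a 2,5-disubstituted tetrazole to a nitrile imine.

The reactant has a five-membered ring of four nitrogens and one carbon, closed through N8, N9, N4, C2 and N1. Two groups sit on it. N8 carries a chlorophenyl ring, with the chlorine meta to the carbon that bears N8. C2 carries an unsubstituted phenyl ring. N9, N4 and N1 carry no group at all, and N1 lies between the two substituted ring atoms, N8 on one side and C2 on the other.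

The step takes the two neighbouring atoms N9 and N4 out of the ring as one molecule. Two bonds break, C2-N4 and N8-N9, and the ring is open. What remains is a chain of three atoms, N8, N1 and C2, with an aromatic ring at each end. The product `Clc1cccc([N-:8][N+:1]#[C:2]c2ccccc2)c1` draws C2-N1 as a triple bond, with a formal positive charge on N1 and a formal negative charge on N8, whose only neighbours are now N1 and the chlorophenyl ring. The other product, `[N:9]#[N:4]`, has N9-N4 drawn as a triple bond. No hydrogen moves, and the chlorine and both aromatic rings stand outside the bonds that change.

Counted from the reactant at its lowest located minimum: electronic energies, gas phase, geometries from B3LYP-D3(BJ)/def2-SVP throughout. -3.6 kcal/mol: by so much this step's barrier moves from B3LYP-D3(BJ)/def2-SVP, 37.7 kcal/mol, to B3LYP-D3(BJ)/def2-TZVP, 34.1 kcal/mol. Among the 171 steps of its class computed alike the median move is -3.5 kcal/mol; between -3.8 kcal/mol and -3.1 kcal/mol lie eight of ten: this step lies inside that span. In eight of ten or more of these steps the class's median, added to the barrier at B3LYP-D3(BJ)/def2-SVP, gave the barrier at B3LYP-D3(BJ)/def2-TZVP to within 0.4 kcal/mol: on a next step of the class computed alike allow for that much. For this step the sum is 34.2 kcal/mol and the barrier at B3LYP-D3(BJ)/def2-TZVP 34.1 kcal/mol: 0.1 kcal/mol apart, within the allowance; without the median added the miss is 3.6 kcal/mol; this step is one of the 171 steps counted.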